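`C[C:9](C)=[N:5][C@H:6](O)[N:4](C)C`

The ring to watch holds four reacting atoms at the saddle point, C6, N5, C9 and N4, and the step as drawn is `C[C:9](C)=[N:5][C@H:6](O)[N:4](C)C>>C[C:9](C)(/[N:5]=[CH:6]/O)[N:4](C)C`. Sorted by what happens to the bonds, this step stands with steps that start from one molecule, from a public data set, recomputed at one level, in which likewise a carbon-nitrogen bond forms, a carbon-nitrogen bond breaks, a carbon-nitrogen single bond becomes a double bond and a carbon-nitrogen double bond becomes a single bond. The sorting looks at the changing bonds and at which of them share an atom, at nothing beyond in the molecule; the members hold up to 10 non-hydrogen atoms. The reactant is a single open-chain molecule. C9 carries two methyl groups and a double bond to N5. A single bond links N5 to C6. C6 is a stereocentre as drawn, and it carries a hydrogen, a hydroxyl group and N4, the nitrogen of a dimethylamino group. In the reactant, N4 and C9 share no bond: they are the two ends of the chain of four atoms N4, C6, N5 and C9. In the step, N4-C9 forms and C6-N4 breaks. C9-N5 drops to a single bond, and C6-N5 rises to a double bond. In the product, also an open chain, C9 bears the dimethylamino group beside its two methyl groups and has four single bonds. C6 now bears a hydrogen, the hydroxyl group and the double bond to N5, and it is no longer a stereocentre. The new double bond is drawn with C9 and the hydroxyl group on opposite sides. B3LYP-D3(BJ)/def2-SVP, gas phase, for energies, geometries and harmonic frequencies alike; in this class one molecule passes through the saddle point, and both barriers count from the minimum at the reactant end of the path. Vibrations keep half a quantum each even at absolute zero: the zero-point energy; its change on the way to the saddle point goes into the barrier. This step's barrier is 48.3 kcal/mol in electronic energy and 47.5 kcal/mol with zero-point energy: a correction of -0.8 kcal/mol. Over 99 counted steps of the class: a median correction of -1.6 kcal/mol, -2.5 kcal/mol to -0.8 kcal/mol for four in five; this step's correction lies at the upper end of that range. To estimate a further step of this class, take 1.6 kcal/mol off its electronic barrier and expect to be within 0.9 kcal/mol, as for at least four in five counted steps. Checked on this step itself: 46.7 kcal/mol from the rule, 47.5 kcal/mol from the calculation, a distance of 0.8 kcal/mol, inside the margin.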